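Student: What would somebody who sees only the two structures say about this step, and how high does the calculation put it?

The starting material is `C/N=C(\N)C=O` and the product is `[CH2-][N+]1=C(N)[C@H]1O`; with labels the step reads `N/[C:3](=[N:9]\[CH3:2])[CH:8]=[O:7]>>N[C:3]1=[N+:9]([CH2-:2])[C@@H:8]1[OH:7]`. On seeing these, the forecaster thought of a hydrogen shift joined to a ring closure. That much can be read off the drawing. H2 leaves the methyl carbon C2, so C2-H2 breaks. It arrives on the aldehyde oxygen, so O7-H2 forms. N9-C8 forms as well and closes a three-membered ring of C3, N9 and C8. As drawn, N9 carries a positive formal charge in the product and C2 a negative one.

The forecaster reasoned that a methyl hydrogen is firmly bound and would be costly to remove with no base at hand. It thought that the receiving oxygen, a neutral carbonyl oxygen, would be a poor taker. The small ring with a double bond inside it was expected to be costly too, and the hydrogen would have to travel along a bent route. The forecaster judged that the product, with its separated charges, should lie high in energy. From this the forecaster concluded that the saddle point should look like the product, and that the barrier should be a high one. The bond from carbon to hydrogen was expected to be stretched a good way, and the bond from oxygen to hydrogen was expected to stand close to its final length.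

Now to the calculation, geometry first. At the reactant end the optimised structure has C2-H2 at 1.11 Å at the reactant end of the path. At the saddle point the same bond appears as C2-H2 at 1.70 Å at the transition state. On this length, the forecast of 1.45 Å for C2-H2 came out 0.25 Å too short. The hydrogen's new partner comes next: the saddle point shows O7-H2 at 1.12 Å, against O7-H2 at 0.98 Å at the product end of the path. The blind forecast of 1.15 Å for O7-H2 at the transition state came out 0.03 Å too long, which counts as a hit. The ring bond is found as N9-C8 at 1.58 Å and N9-C8 at 1.54 Å at the product end of the path.

How far have the bonds come in terms of bond order? A word on the terms: the bond orders are of Wiberg's kind, in the IAO basis and the charges are IAO charges, at B3LYP-D3(BJ)/def2-SVP. By this count, N9-C8 has covered 93% of the way to its product bond order at the transition state. For the two bonds to hydrogen, O7-H2 has covered 68% of the way to its product bond order, and C2-H2 has covered 67% of the way to its product bond order. Over the whole set, on average the three forming and breaking bonds stand at 76% of their change in bond order. As to where the saddle point sits on the path, the blind forecast that the transition state would be late holds: the saddle point is late.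

What remains is the height. The convention is this: barriers are counted from the minimum at the reactant end of the path; unless something else is named they are given in electronic energy, in the gas phase, at ωB97M-V/def2-TZVP//B3LYP-D3(BJ)/def2-SVP. Between its two ends the step has a reaction energy in electronic energy between the minima at the two ends of the path at ωB97M-V/def2-TZVP//B3LYP-D3(BJ)/def2-SVP in the gas phase that comes to 76.7 kcal/mol. The climb to the saddle point comes out as an 87.9 kcal/mol barrier in electronic energy above the minimum at the reactant end of the path at ωB97M-V/def2-TZVP//B3LYP-D3(BJ)/def2-SVP in the gas phase. Concerning that height, the blind forecast of 70.0 kcal/mol for the barrier in electronic energy above the minimum at the reactant end of the path at ωB97M-V/def2-TZVP//B3LYP-D3(BJ)/def2-SVP in the gas phase came out 17.9 kcal/mol too low.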